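A four-membered ring with opposite formal charges inside it: the forecaster thought at once of a ring opening. I follow that line before I look at any number.

I start with what is drawn. The reactant is `C[C@H:8]1[CH-:5][C@@H](O)[N@@H+:3]1C`. N3 carries the positive formal charge and C5 the negative one. C8 sits between them, bonded to both, and bears a methyl group. The fourth ring atom is the carbon with the hydroxyl group. The product is `C/[CH:8]=[CH:5]\C(O)[NH:3]C`, an open chain. N3-C8 breaks. C5-C8 rises to a double bond. No new link between atoms appears.

Now the forecaster's reasoning. The forecaster pictured the lone pair on the carbanion pushing toward C8 while the pair of the breaking bond would leave onto nitrogen. It reasoned that the opposite charges would cancel as the ring opens, and that a separated pair of charges with no medium around it should be a high-energy starting point. The forecaster judged the carbanion to be weakly stabilised by its neighbours, so it should be eager to spread into the new double bond. The forecaster concluded that the driving force would be large, and that the climb should therefore be low. From the same argument it expected a transition state close to the reactant in look. The breaking bond should then be stretched only partway at the saddle point.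

I commit to that and turn to the geometry. The calculation gives N3-C8 at 1.53 Å at the reactant end of the path, and then N3-C8 at 1.82 Å at the transition state. The saddle point has a single imaginary frequency of 545i cm-1, and the path has a single stage.

How far has the bonding moved? A word on definitions: the charges are IAO charges and the bond orders are of Wiberg's kind, in the IAO basis, at B3LYP-D3(BJ)/def2-SVP. The calculation gives an N3-C8 bond order of 0.59 at the transition state and a C5-C8 bond order of 1.24. By that count, N3-C8 has made 33% of its change in bond order. On nitrogen I find N3 with a charge of -0.12 e at the reactant end of the path, then N3 with a charge of -0.23 e at the transition state.

Now I need energies. The convention: what follows is electronic energy at ωB97M-V/def2-TZVP on geometries from B3LYP-D3(BJ)/def2-SVP in the gas phase wherever nothing else is named, with each barrier counted from the minimum at the reactant end of the path. The calculation gives a 10.8 kcal/mol barrier in electronic energy above the minimum at the reactant end of the path at ωB97M-V/def2-TZVP//B3LYP-D3(BJ)/def2-SVP in the gas phase. For the whole step it gives a reaction energy of -52.3 kcal/mol in electronic energy between the minima at the two ends of the path at ωB97M-V/def2-TZVP//B3LYP-D3(BJ)/def2-SVP in the gas phase.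

I go through the items one at a time. On the length of the breaking bond: the blind forecast of 1.92 Å for N3-C8 at the transition state came out 0.10 Å too long, which counts as a hit. On the position of the saddle point: the blind forecast that the transition state would be early holds: the saddle point is early. On the height of the climb: the blind forecast of 6.0 kcal/mol for the barrier in electronic energy above the minimum at the reactant end of the path at ωB97M-V/def2-TZVP//B3LYP-D3(BJ)/def2-SVP in the gas phase came out 4.8 kcal/mol too low.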